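A: `[C-:8]#[O+:4].NC(=O)[C:6]1([OH:1])C[CH2:10]1>>NC(=O)[C:6](C[CH2:10][CH:8]=[O:4])=[O:1]` is the first reaction, and `[H]/N=[CH:5]\[N:12]=C.N[C:3]#[N:2]>>[H]/N=[CH:5]\[N:2]=[C:3](\N)[N:12]=C` is the second reaction. Of the opening of a hydroxycyclopropane carboxamide by carbon monoxide and the entry of cyanamide into an imine chain, which has the higher free-energy barrier, and how far apart do the two lie?

B: Take C8 and O4 in the drawing.

A: That pair is carbon monoxide, drawn with a triple bond, a formal negative charge on C8 and a formal positive charge on O4. Beside it stands a cyclopropane ring of three carbons: C6, C10 and one unlabelled methylene group. C6 carries two groups, a hydroxyl group and a carboxamide group, and it bears no hydrogen.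

B: Follow H1 on the hydroxyl group at O1.

A: H1 starts on O1 and ends on C8. O1-H1 breaks and C8-H1 forms. The other hydrogens stay where they are drawn: on the amide nitrogen, on C10 and on the unlabelled methylene group.

B: Now the ring bond C10-C6.

A: C10-C6 breaks, and the ring is open. C10-C8 forms, which ties C10 to the carbon of carbon monoxide. C6-O1 rises to a double bond. C8-O4 is triple in the drawn reactant and double in the product. That makes two bonds that form and two that break, beside the two changes of order.

B: Read the product along its chain, starting from the carboxamide group.

A: There are five carbons in a row: the amide carbon, C6 as a ketone carbon, the unlabelled methylene group, C10, and C8 as an aldehyde carbon bearing the former H1 and O4. A ketone group and an aldehyde group are there at the end that were absent at the start. The ring, the hydroxyl group and the free carbon monoxide are gone, and the carboxamide group comes through unchanged.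

B: Place H1, O1 and the other named atoms at the saddle point.

A: Of the six named atoms, five form a ring at the calculated saddle point, and one changing bond lies outside that ring.

B: Turn to C5 and N12 in the second reaction.

A: They sit in a short open chain. An imino group stands on C5, C5 carries a hydrogen of its own, C5 is bonded to N12, and N12 is double-bonded to a terminal methylene group.

B: Then the cyano carbon C3 and its nitrogen N2.

A: Those two belong to cyanamide, with an amino group on C3 and a triple bond between C3 and N2. C5-N12 breaks. C3-N12 forms and N2-C5 forms. Two bonds form and one breaks. C3-N2 is triple in the drawn reactant and double in the product.

B: Read that product along its chain, starting from the imino group.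

A: The chain runs imino group, C5, N2, C3, N12, terminal methylene group. The pair N2 and C3 now stands between C5 and N12, and the amino group stays on C3 as a branch. Every hydrogen stays where it is drawn: on the imino nitrogen, on C5, on the amino group at C3 and on the methylene group at N12.

B: Place N12, C5, N2 and C3 at the saddle point.

A: These reacting atoms form a ring of four atoms there.

B: Lay the aldehyde group of the one product beside the imino group of the other.

A: Both products are open chains. Carbon monoxide and cyanamide each bring a triple bond, and each product holds that bond as a double bond. The atoms at the changing bonds are carbon, oxygen and hydrogen in the first reaction, carbon and nitrogen in the second. Read side by side, in the first reaction a hydrogen is among the atoms whose bonds form or break, in the second reaction none is; both start from two molecules and end as one; the two are paired because their electronic barriers lie within 5.0 kcal/mol, their heavy atoms within three, they share no molecule and are not of one class. Each barrier is counted from the separated molecules; all stand at ωB97M-V/def2-TZVP on geometries from B3LYP-D3(BJ)/def2-SVP in the gas phase. A frequency calculation at B3LYP-D3(BJ)/def2-SVP gives the zero-point and thermal terms; the temperature is 298.15 K. From electronic energy to free energy, the first reaction's barrier in kcal/mol reads 47.3 (electronic energy), 45.5 (zero-point energy added), 44.7 (enthalpy), 55.4 (free energy, harmonic, 1 atm), 53.8 (free energy, low modes after Grimme, 1 M). The barrier of the second reaction, kind by kind, in kcal/mol: 47.8 (electronic energy), 49.1 (with zero-point energy), 47.9 (enthalpy), 61.3 (free energy, harmonic, 1 atm), 59.4 (free energy, low modes after Grimme, 1 M). From 1 atm to 1 M both free-energy barriers fall by 1.9 kcal/mol at 298.15 K (RT ln 24.46): in each reaction two molecules become one saddle point. The low modes' treatment after Grimme moves the first reaction's barrier by +0.3 and the second's by 0.0 kcal/mol in the last step, apart from the standard state. The two barriers, within 1.0 kcal/mol of each other in electronic energy, lie 5.6 kcal/mol apart in free energy (low modes after Grimme, 1 M), the second reaction's the higher. Step by step, the first reaction's barrier less the second's changes by -3.1 with zero-point energy, by +0.4 on the way to enthalpy, by -2.7 on the way to free energy and by +0.3 kcal/mol in the last step: together -5.1 kcal/mol, from -0.5 kcal/mol in electronic energy to -5.6 kcal/mol in free energy (low modes after Grimme, 1 M); a plus raises the first reaction's barrier against the second's. No other step moves the gap as far as zero-point energy does; in 57 of every 100 pairs of this kind (a hydrogen at the changing bonds in one reaction alone; both from two molecules to one) chosen as this one is, computed alike, in which one step leads at all, the same step leads. Zero-point energy shifts the first reaction's barrier by -1.8 and the second reaction's by +1.3 kcal/mol; the lower of the two steps is the first reaction's.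

B: O1-H1 is the hydroxyl bond on C6, the ring carbon that also bears the carboxamide group.

A: As drawn, the first reaction starts with seven bonds to hydrogen, the second with six. Above 2,500 cm-1 the first reaction has seven modes in the two separate molecules and six at the saddle point, the second six and six; in both the first count equals the number of bonds to hydrogen atoms; O1-H1, the one bond to hydrogen that breaks in the first reaction, stands beside one such mode that is missing at its saddle point; the second reaction has no bond to hydrogen that breaks and keeps every such mode. Of the two zero-point steps the modes above 2,500 cm-1 give -5.6 in the first reaction and +0.5 kcal/mol in the second, the lower in the first reaction; all other modes together give +3.8 in the first and +0.8 kcal/mol in the second. In this pair, as in 67 of 100 of its kind, the lower zero-point step is that of the reaction with a hydrogen among the atoms whose bonds form or break; here every pair of the kind is counted, whichever step leads, and only the two zero-point steps are compared. The modes above 2,500 cm-1 are the stretches of the bonds to hydrogen; in the first reaction the hydrogen whose bond breaks has no such stretch at the saddle point, and that stretch's zero-point energy comes off the barrier; of the gap of 6.1 kcal/mol that the modes above 2,500 cm-1 put between the two zero-point steps, all other modes together close 3.0 kcal/mol again.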